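I take the drawing as it stands: `C[N+:5](C)([O-:8])[CH2:6]/[CH:3]=[CH:7]/C(F)F>>C[N:5](C)[O:8][C@H:7](C(F)F)[CH:3]=[CH2:6]`. The forecaster thought of one motion on seeing it: the oxide oxygen swinging over to the far end of the allyl unit. The step drawn here, read from left to right, is a [2,3]-Meisenheimer rearrangement of an allylic amine oxide.

I read the atoms before anything else. N5 carries two methyl groups, a formal plus charge, C6, and O8 with a formal minus charge. C6 is a methylene joined to C3. C3 is double-bonded to C7. C7 carries a hydrogen and the difluoromethyl group. I commit to the bond changes now. C7-O8 forms. C6-N5 breaks. C3-C6 rises to a double bond. C7-C3 drops to a single bond. The nitrogen ends up neutral, still holding its two methyl groups and O8.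

I follow the forecaster's reasoning now. The forecaster reasoned that the oxide oxygen would be a strong intramolecular nucleophile. It reasoned that the nitrogen-carbon bond would be polarizable. The barrier should then stay under that of an all-carbon sigmatropic shift. The forecaster argued that the step would trade a weak nitrogen-carbon bond for a stronger carbon-oxygen bond. It expected a decidedly exothermic step from that trade. It pictured C6-N5 as stretched at the saddle point. It pictured C7-O8 as still long there. It concluded that the transition state would be early.

Now I go to the calculation, one item at a time. I begin with the breaking bond. The reactant has C6-N5 at 1.55 Å at the reactant end of the path. The optimised saddle point has C6-N5 at 2.16 Å at the transition state. The forecast of 2.00 Å for C6-N5 turned out 0.16 Å too short.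

I move to the forming bond. Its end point is C7-O8 at 1.42 Å at the product end of the path. The saddle point holds C7-O8 at 2.17 Å at the transition state. The forecast of 2.05 Å for C7-O8 turned out 0.12 Å too short, which counts as a hit.

Next comes the height of the climb. The setting, unless another is named: electronic energy, ωB97M-V/def2-TZVP//B3LYP-D3(BJ)/def2-SVP, the gas phase, with a barrier measured from the minimum at the reactant end of the path. I want every height I can get. The barrier in electronic energy above the minimum at the reactant end of the path in the gas phase, always with the saddle point and the minima on both sides as optimised at B3LYP-D3(BJ)/def2-SVP, comes to 8.6 kcal/mol at B3LYP-D3(BJ)/def2-SVP, 18.7 kcal/mol at M06-2X/6-31G(d), 21.0 kcal/mol at M06-2X/def2-TZVP, 14.6 kcal/mol at ωB97X-D/def2-SVP and 19.3 kcal/mol at ωB97M-V/def2-TZVP. The blind forecast of 21.0 kcal/mol for the barrier in electronic energy above the minimum at the reactant end of the path at ωB97M-V/def2-TZVP//B3LYP-D3(BJ)/def2-SVP in the gas phase turned out 1.7 kcal/mol too high, which counts as a hit.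

One question remains: what does the saddle point look like? Charges are IAO charges and bond orders are Wiberg bond orders in the IAO basis, at B3LYP-D3(BJ)/def2-SVP. I look at the charges. The reactant shows O8 with a charge of -0.70 e at the reactant end of the path and N5 with a charge of 0.29 e. The saddle point shows O8 with a charge of -0.47 e at the transition state and N5 with a charge of 0.17 e. On the two carbons at the allyl ends, the reactant shows C6 with a charge of -0.16 e at the reactant end of the path and C7 with a charge of -0.15 e. The saddle point shows C6 with a charge of -0.25 e at the transition state and C7 with a charge of -0.09 e.

Then the bonds that shift between single and double. In the calculation I find C3-C6 with a bond order of 1.43 and C7-C3 with a bond order of 1.51. Now the two bonds that form and break. The saddle point has C7-O8 with a bond order of 0.29 and C6-N5 with a bond order of 0.35. C7-O8 has covered 29% of the way to its product bond order. C6-N5 has covered 60% of the way to its product bond order. The two forming and breaking bonds have made 44% of their change in bond order on average. The structure carries a synchronicity of 0.66 at the transition state. The blind forecast that the transition state would be early does not hold: this is a central transition state.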